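Student: I have one saddle point for propyne plus propene; how high is the barrier once other levels are applied to it?

Tutor: Begin with the bonds. The alkyne `C[C:2]#[CH:5]` meets the alkene `[CH3:4][CH:8]=[CH2:7]`, and the product is `C[C:2](=[CH2:5])[CH2:7][CH:8]=[CH2:4]`. Two bonds form: H4-C5 forms and C7-C2 forms. One bond breaks: C4-H4 breaks, which takes the hydrogen off the methyl carbon of propene. Around these changes the multiple bonds are redrawn. C4-C8 rises to a double bond, C8-C7 drops to a single bond, and the triple bond C2-C5 is drawn as a double bond in the product. Count the atoms involved: C2, C5, H4, C4, C8 and C7. At the saddle point these reacting atoms form a ring of six atoms.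

The structures of the saddle point and of the minima beside it were optimised at B3LYP-D3(BJ)/def2-SVP, and every other level is an energy evaluation on those same structures. A word on conventions is needed now: unless something else is named, an energy here is an electronic energy at B3LYP-D3(BJ)/def2-SVP in the gas phase, and a barrier is counted from the separated molecules.

What does the climb cost at the level that found the structures? The answer from the optimisation is a 28.4 kcal/mol barrier in electronic energy above the separated molecules at B3LYP-D3(BJ)/def2-SVP in the gas phase.

What does the dispersion term contribute to that number? Here, at B3LYP-D3(BJ)/def2-SVP, in electronic energy, the D3(BJ) dispersion term lowers the barrier, counted from the separated molecules, by 5.8 kcal/mol. With the term left out, the calculation finds a 34.2 kcal/mol barrier in electronic energy above the separated molecules at B3LYP/def2-SVP//B3LYP-D3(BJ)/def2-SVP in the gas phase.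

Which number comes from the next level by name? It returns a 35.3 kcal/mol barrier in electronic energy above the separated molecules at M06-2X/def2-TZVP//B3LYP-D3(BJ)/def2-SVP in the gas phase. As for the shift, in electronic energy in the gas phase, the change from B3LYP-D3(BJ)/def2-SVP to M06-2X/def2-TZVP//B3LYP-D3(BJ)/def2-SVP raises the barrier, counted from the separated molecules, by 6.9 kcal/mol.

One level remains. For the same step it yields a 35.9 kcal/mol barrier in electronic energy above the separated molecules at ωB97M-V/def2-TZVP//B3LYP-D3(BJ)/def2-SVP in the gas phase. Against the starting level, in electronic energy in the gas phase, the change from B3LYP-D3(BJ)/def2-SVP to ωB97M-V/def2-TZVP//B3LYP-D3(BJ)/def2-SVP raises the barrier, counted from the separated molecules, by 7.5 kcal/mol.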